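Let us begin with what the forecaster could see and what it could not. It had the two structures, the bonds that change, the level, the medium and the question asked. It had no number from the calculation: no length, no energy, no charge. So we put on the board just what it had, the step itself: `Clc1ccc([CH:5]=[N+:2]=[N-:3])cc1.CCOC[C:4]#[CH:8]>>CCOC[C:4]1=[CH:8][C@H:5](c2ccc(Cl)cc2)[N:2]=[N:3]1`.

The step drawn here, read from left to right, is a 1,3-dipolar cycloaddition of a diazo compound to an alkyne.

Partner A is `[N-:3]=[N+:2]=[CH:5]c1ccc(Cl)cc1`, which bears N2, N3 and C5, and partner B is `[CH:8]#[C:4]COCC`, which bears C4 and C8.

Let us read the drawing slowly. N2 sits between C5 and N3, and C5 carries one hydrogen and the para-chlorophenyl ring. C4 carries the ethoxymethyl group, and C8 is the terminal alkyne carbon with its hydrogen. Two bonds form, C5-C8 and N3-C4. C5-N2 drops to a single bond. The product has a five-membered ring, with one double bond between the two nitrogens and another between the two former alkyne carbons.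

Now the forecaster's line of thought. The forecaster reasoned that the para-chlorophenyl group would raise the occupied orbital on C5 and make that carbon the nucleophilic end of the dipole. The forecaster reasoned that C8 would be the open and more electron-poor end of the alkyne, while C4 should be shielded by its alkoxymethyl group and slightly less electrophilic. The forecaster expected C5-C8 to be the shorter of the two distances at the transition state, with N3-C4 clearly longer. The forecaster reasoned that neither partner would be strongly polarized. Conjugation with the aryl ring should lower the barrier somewhat, but that same conjugation should also stabilise the dipole. Counting from the complex of the partners should add a little. The forecaster concluded that the transition state should lie early on the path because the step should release a good deal of energy and the forming bonds should still be long.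

Now we turn to the calculation, and to geometry before energy. The optimised saddle point has a single imaginary frequency of 451i cm-1. Along the path the bonds change in one stage.

What do we find at the carbon end of the new ring? The saddle point has C5-C8 at 2.22 Å at the transition state. The forecast of 2.25 Å for C5-C8 turned out 0.03 Å too long, which counts as a hit.

On the nitrogen side the structure has N3-C4 at 2.32 Å. The forecast of 2.60 Å for N3-C4 turned out 0.28 Å too long.

For comparison, the finished ring has C5-C8 at 1.50 Å at the product end of the path and N3-C4 at 1.44 Å. Turning to the motion across the saddle point, C5-C8 makes up 63% of the stretching of the two forming bonds in the imaginary mode, and N3-C4 makes up 37% of the stretching of the two forming bonds in the imaginary mode.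

How far have the bonds come? For this question, the charges are IAO charges and the bond orders are of Wiberg's kind, in the IAO basis, at B3LYP-D3(BJ)/def2-SVP. The two new bonds stand at a C5-C8 bond order of 0.31 at the transition state and an N3-C4 bond order of 0.25. The three bonds of the old frame stand at a C5-N2 bond order of 1.26, a C8-C4 bond order of 2.55 and an N3-N2 bond order of 2.28. C5-C8 has made 30% of its change in bond order, and N3-C4 has made 23% of its change in bond order. The two forming bonds have made 26% of their change in bond order on average. The calculation also gives a synchronicity of 0.86 at the transition state. On the position of the saddle point along the path, the blind forecast that the transition state would be early holds: the transition state is early.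

Which way does charge travel? Partner A has given up 0.09 e of charge at the transition state, and partner B has taken up 0.09 e of charge at the transition state. The frontier orbitals stand beside that: partner A has the HOMO of partner A at -5.7 eV at B3LYP-D3(BJ)/def2-SVP and the LUMO of partner A at -1.8 eV at B3LYP-D3(BJ)/def2-SVP. Partner B has the HOMO of partner B at -7.3 eV at B3LYP-D3(BJ)/def2-SVP and the LUMO of partner B at 0.6 eV at B3LYP-D3(BJ)/def2-SVP. The gap from the HOMO of partner A to the LUMO of partner B at B3LYP-D3(BJ)/def2-SVP, 6.3 eV, is larger than the gap from the HOMO of partner B to the LUMO of partner A at B3LYP-D3(BJ)/def2-SVP, 5.5 eV.

We come to energies, and first to the convention: the level is ωB97M-V/def2-TZVP//B3LYP-D3(BJ)/def2-SVP in the gas phase, the energies are given in electronic energy with zero-point energy and a barrier is counted from the complex of the two partners, unless something else is named.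

What does it cost to bend the two partners into shape? The electronic distortion energy of partner A at B3LYP-D3(BJ)/def2-SVP in the gas phase, 17.5 kcal/mol, is larger than that of partner B, 8.0 kcal/mol. Against that stands an electronic interaction energy of -14.2 kcal/mol between the two distorted partners at the transition state at B3LYP-D3(BJ)/def2-SVP in the gas phase.

The step as a whole has a reaction energy that comes to -46.5 kcal/mol between the minima at the two ends of the path, in electronic energy with zero-point energy at ωB97M-V/def2-TZVP//B3LYP-D3(BJ)/def2-SVP in the gas phase.

The last question on the board is the height of the barrier above the complex. Level after level on the same structures (the saddle point and the minima on both sides, from B3LYP-D3(BJ)/def2-SVP), the barrier in electronic energy with zero-point energy above the complex of the two partners in the gas phase reads 16.7 kcal/mol at B3LYP-D3(BJ)/def2-SVP, 16.7 kcal/mol at B3LYP/6-31G(d), 18.4 kcal/mol at M06-2X/6-31G(d), 19.4 kcal/mol at ωB97X-D/def2-SVP and 18.8 kcal/mol at ωB97M-V/def2-TZVP. The blind forecast of 13.0 kcal/mol for the barrier in electronic energy with zero-point energy above the complex of the two partners at ωB97M-V/def2-TZVP//B3LYP-D3(BJ)/def2-SVP in the gas phase turned out 5.8 kcal/mol too low.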